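`FC(F)(F)[C:7]([CH:4]=[CH2:5])=[CH2:2].FC(F)[CH:9]=[O:8]`

What happens to the barrier and the transition state of this ring closure when the difluoromethyl group on C9 is exchanged for a 2-chlorophenyl group?

The diene `[CH2:5]=[CH:4][C:7](=[CH2:2])C(F)(F)F` carries a trifluoromethyl group on its inner carbon C7, and its two ends are C2 and C5. The aldehyde `[O:8]=[CH:9]C(F)F` carries a difluoromethyl group on the carbonyl carbon C9, and the aldehyde `[O:8]=[CH:9]c1ccccc1Cl` carries a 2-chlorophenyl group on C9. Drawn with labels, the two reactions are `FC(F)(F)[C:7]([CH:4]=[CH2:5])=[CH2:2].FC(F)[CH:9]=[O:8]>>FC(F)[C@H:9]1[CH2:2][C:7](C(F)(F)F)=[CH:4][CH2:5][O:8]1` and `FC(F)(F)[C:7]([CH:4]=[CH2:5])=[CH2:2].Clc1ccccc1[CH:9]=[O:8]>>FC(F)(F)[C:7]1=[CH:4][CH2:5][O:8][C@H:9](c2ccccc2Cl)[CH2:2]1`. Two bonds form, C2-C9 and C5-O8, and a ring of six atoms closes. C9-O8, C2-C7 and C4-C5 drop to single bonds, and C7-C4 rises to a double bond. The group that varies sits directly on C9, an atom that gains a bond, and O8 stands next to C9.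

The forecaster reasoned that this diene would gain most from a carbonyl as electrophilic as possible. The forecaster expected the two fluorines to withdraw strongly through the sigma framework and to leave no conjugation to sacrifice when C9 turned tetrahedral. The forecaster reasoned that the 2-chlorophenyl ring would have to give up part of its conjugation with the carbonyl at that point. The forecaster concluded that the difluoromethyl member would have the lower barrier, and it guessed a figure for the gap between the two.

Unless the sentence names something else, read every energy as electronic energy at ωB97M-V/def2-TZVP on geometries from B3LYP-D3(BJ)/def2-SVP in the gas phase and every barrier as measured from the separated molecules. The blind forecast that the difluoromethyl member would have the lower barrier holds: the barrier in electronic energy above the separated molecules at ωB97M-V/def2-TZVP//B3LYP-D3(BJ)/def2-SVP in the gas phase for the 2-chlorophenyl member, 21.7 kcal/mol, is higher than that for the difluoromethyl member, 20.1 kcal/mol. On the size of the gap, the blind forecast of 4.0 kcal/mol for the gap by which the difluoromethyl member would lie below the other, both barriers taken in electronic energy above the separated molecules at ωB97M-V/def2-TZVP//B3LYP-D3(BJ)/def2-SVP in the gas phase, came out 2.4 kcal/mol too large. The barrier in electronic energy above the separated molecules at ωB97M-V/def2-TZVP//B3LYP-D3(BJ)/def2-SVP in the gas phase of the difluoromethyl member lies 1.6 kcal/mol below that of the 2-chlorophenyl member.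

Next come the transition states. The varied group stands on C9. The bond to ask about at once is C2-C9. In the optimised structures, C2-C9 at the transition state of the difluoromethyl member, 2.05 Å, is shorter than that bond at the transition state of the 2-chlorophenyl member, 2.12 Å. The other new bond closes at the oxygen. For that bond, C5-O8 at the transition state of the 2-chlorophenyl member, 1.93 Å, is shorter than that bond at the transition state of the difluoromethyl member, 2.06 Å.

For the progress of the bonds and for the charges, charges are IAO charges and bond orders are Wiberg bond orders in the IAO basis, at B3LYP-D3(BJ)/def2-SVP. At the transition state of the 2-chlorophenyl member, C5-O8 and C2-C9 are about equally far along. Along the whole path, the transition state of the difluoromethyl member is early, and the transition state of the 2-chlorophenyl member is central. On the four atoms of the new bonds, the two members are about the same in the charge on C2, the charge on C5, the charge on C9 and the charge on O8, all at the transition state.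

The step ends at the rings `FC(F)[C@H]1CC(C(F)(F)F)=CCO1` and `FC(F)(F)C1=CCO[C@H](c2ccccc2Cl)C1`. For these two ends of the path, the calculation finds that the reaction energy in electronic energy between the separate, relaxed molecules of the two sides at ωB97M-V/def2-TZVP//B3LYP-D3(BJ)/def2-SVP in the gas phase for the difluoromethyl member, -36.6 kcal/mol, is lower than that for the 2-chlorophenyl member, -29.8 kcal/mol.

Does the C5-O8 distance at the transition state go along with the barrier here?

In this pair the lower barrier in electronic energy above the separated molecules at ωB97M-V/def2-TZVP//B3LYP-D3(BJ)/def2-SVP in the gas phase goes with the longer C5-O8 distance at the transition state.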